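`C[N-:9][N+:7]#[C:8]C(F)(F)F.C1CC[C:2](=[O:3])C1`

Notes for later, straight off the drawing. A methyl group sits on N9 and a trifluoromethyl group on C8 in `C[N-:9][N+:7]#[C:8]C(F)(F)F`, with N7 between them, joined to N9 by a single bond and to C8 by a triple bond. N9 carries the formal negative charge and N7 the formal positive one. In `C1CC[C:2](=[O:3])C1`, which is cyclopentanone, C2 is the carbonyl carbon, double-bonded to O3, and its other two neighbours are ring methylene groups. The product as drawn is `C[N:9]1[N:7]=[C:8](C(F)(F)F)[O:3][C:2]12CCCC2`.

The step drawn here, read from left to right, is a 1,3-dipolar cycloaddition of a nitrile imine to a carbonyl group.

Two bonds form: C8-O3 and N9-C2. C8-N7 drops to a double bond, and O3-C2 drops to a single bond. The ring that closes in the product has five atoms, in the order N9, N7, C8, O3, C2. C2 now bears both N9 and O3, and it is the one atom shared by this new ring and the five-membered carbon ring of the ketone. The product drawing has no formal charges.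

Barriers are heights above the separated molecules; every barrier here is an electronic energy at B3LYP-D3(BJ)/def2-SVP; nothing was optimised in a solvent model: the gas-phase geometries are kept, and the energy in such a model is computed on them as they are. This step's barrier is 5.2 kcal/mol in the gas phase and 8.8 kcal/mol in a conductor-like polarizable continuum model of acetonitrile; the shift with the change of medium is +3.6 kcal/mol. Taking the 54 counted steps of the class together, the shift of the barrier has +2.9 kcal/mol as its median and +1.8 kcal/mol to +4.0 kcal/mol as the span of eight in ten; this step is one of the counted; it lies within that span. For a further step that belongs to this class, the class's rule gives that step's barrier in the conductor-like model of acetonitrile as the one in the gas phase plus 2.9 kcal/mol; the margin that goes with the estimate is 1.1 kcal/mol (so far does the span reach from its median); that margin is on the change of medium alone. Worked through for this step, 5.2 kcal/mol plus 2.9 kcal/mol equals 8.1 kcal/mol, beside 8.8 kcal/mol computed in the conductor-like model of acetonitrile; the two lie 0.7 kcal/mol apart, inside the margin; had nothing been added, 3.6 kcal/mol would lie between the two.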